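In `N[N:9](O)[CH2:2][O:4][CH3:5]>>[O:4]=[CH2:2].N[N:9](O)[CH3:5]`, what becomes of C5-N9, C5-O4, C2-N9 and C2-O4, and what do I allow for on the barrier of a next step of this kind?

A carbon-nitrogen bond forms, a carbon-nitrogen bond breaks, a carbon-oxygen bond breaks and a carbon-oxygen single bond becomes a double bond: this pattern the step shares with the other members of its class, steps that start from one molecule, all from two public data sets, all recomputed alike. Of a structure only the changing bonds, and which of them have an atom in common, decide on membership; 10 non-hydrogen atoms is the largest member's size.

Let us take the molecule as drawn. The reactant `[CH3:5][O:4][CH2:2][N:9](N)O` is an open chain with no ring in it. Nitrogen N9 carries three groups: an amino group, a hydroxyl group and the methylene carbon C2. C2 has two hydrogens and is bonded to N9 and to the ether oxygen O4. O4 is bonded in turn to the methyl carbon C5, which has three hydrogens. The new bond is C5-N9. The methyl carbon parts from the oxygen as C5-O4 breaks, and C2-N9 breaks as well. C2-O4 rises to a double bond. At the saddle point the reacting atoms C2, O4, C5 and N9 form a ring of four atoms. Two molecules come out of the one: formaldehyde `[CH2:2]=[O:4]`, whose carbonyl group is made up of C2 and O4, and `[CH3:5][N:9](N)O`, in which N9 now bears the methyl group.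

Both barriers are electronic energies in the gas phase, counted from the minimum at the reactant end of the path, on geometries from B3LYP-D3(BJ)/def2-SVP. Between B3LYP/def2-SVP and B3LYP-D3(BJ)/def2-SVP this step's barrier moves by -1.5 kcal/mol: from 68.1 kcal/mol to 66.6 kcal/mol. Over 128 steps of the class, computed alike, that change has a median of -0.9 kcal/mol; its middle eight tenths run from -2.0 kcal/mol to -0.4 kcal/mol: this step lies inside that span. The class's median move, -0.9 kcal/mol, is smaller than the allowance, so it is the allowance that counts; for a next step of this class computed alike, add the class's median to its barrier at B3LYP/def2-SVP and allow 1.1 kcal/mol either way for the barrier at B3LYP-D3(BJ)/def2-SVP: the sum lay that near in eight of ten or more of the steps counted. This step's own barriers, 68.1 kcal/mol at B3LYP/def2-SVP and 66.6 kcal/mol at B3LYP-D3(BJ)/def2-SVP, differ by 1.5 kcal/mol; with the median added the sum reads 67.2 kcal/mol and misses by 0.6 kcal/mol: within the allowance. This step is one of the 128 steps counted.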